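`C[B:9](C)[C@H:5]1[CH:2]=[CH:4][CH:7]=[C:3]1c1ccc(F)cc1`

Start with the reacting atoms. The ring has five carbons: four sit in two double bonds and one is saturated. That saturated carbon is C5, and it carries one hydrogen and the dimethylboryl group, attached through B9. Boron has three carbons on it: the two methyls and C5. C5 has two ring neighbours, and they differ. C3 carries a para-fluorophenyl group in place of a hydrogen, while C2 carries one hydrogen. C2 is double-bonded to C4 and C3 is double-bonded to C7. C4 and C7 each carry one hydrogen and are joined by a single bond. C5 is a stereocentre as drawn. The reaction with its labels: `C[B:9](C)[C@H:5]1[CH:2]=[CH:4][CH:7]=[C:3]1c1ccc(F)cc1>>C[B:9](C)[C@@H:2]1[CH:5]=[C:3](c2ccc(F)cc2)[CH:7]=[CH:4]1`. As drawn, from left to right, this step is a [1,5]-sigmatropic shift of a boryl group around a cyclopentadiene ring.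

Boron's own bonds come down to one exchange: B9-C5 breaks and B9-C2 forms. C2 and C5 are joined in both structures, so boron passes to the neighbouring ring carbon, the one that bears hydrogen. The ring bonds change in the same step: C2-C4 drops to a single bond, C7-C3 drops to a single bond, C5-C3 rises to a double bond and C4-C7 rises to a double bond. In the product, C2 is the saturated stereocentre, with boron and its hydrogen, and C5 is an alkene carbon that keeps its hydrogen. The fluorophenyl group stays on C3, and C5 now stands between C3 and the carbon that bears boron. The two methyls on boron stay as they are.

The geometries come from B3LYP-D3(BJ)/def2-SVP; the barriers, electronic energies in the gas phase, count from the reactant at its lowest located minimum. The barrier of this step: 3.8 kcal/mol at B3LYP/def2-SVP; 4.6 kcal/mol at B3LYP-D3(BJ)/def2-SVP; the move, +0.8 kcal/mol. For that change the class's median is +0.1 kcal/mol over 44 steps computed alike; eight of ten lie between -0.9 kcal/mol and +0.8 kcal/mol; this step lies at the upper edge of that span. Between B3LYP/def2-SVP and B3LYP-D3(BJ)/def2-SVP the class's median move is small, +0.1 kcal/mol: on a next step of this class computed alike it is the allowance that counts: 1.0 kcal/mol around the barrier at B3LYP/def2-SVP with the median added, as in eight of ten or more of these steps. For this step too the sum came within the allowance: 3.9 kcal/mol, 0.7 kcal/mol from its barrier at B3LYP-D3(BJ)/def2-SVP; taken as it is, the barrier at B3LYP/def2-SVP misses that at B3LYP-D3(BJ)/def2-SVP by 0.8 kcal/mol; this step is one of the 44 steps counted.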